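`CC(=O)OC[C:9]1=[C:1](C(F)(F)F)[CH2:6][N:7]=[N:8][CH2:5]1`

Let us look at the ring on the board. C9 carries a methylene group bearing the acetate ester group, and C1 carries the trifluoromethyl group. C9 and C1 are joined by the ring's carbon-carbon double bond. Each has a methylene neighbour in the ring: C5 next to C9, C6 next to C1. Those two methylene carbons hold the nitrogens, C5 on N8 and C6 on N7, and the ring as drawn has six atoms. Written out, the step is `CC(=O)OC[C:9]1=[C:1](C(F)(F)F)[CH2:6][N:7]=[N:8][CH2:5]1>>CC(=O)OC[C:9]([C:1](C(F)(F)F)=[CH2:6])=[CH2:5].[N:7]#[N:8]`.

As drawn, from left to right, this step is a retro-Diels-Alder loss of dinitrogen from a 3,6-dihydropyridazine to a diene.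

We read the changes straight from the drawing. C6-N7 and C5-N8 break. C6-C1 and C9-C5 each rise to a double bond, C1-C9 drops to a single bond, and N8-N7 rises to the triple bond of dinitrogen. The saddle point and the minima on both sides are optimised at B3LYP-D3(BJ)/def2-SVP in gas phase, and every other level is a single point on those geometries. How high is the barrier at each level we have? What does the whole step release at each of them? And how far does each level stand from the level of the geometry?

What follows is electronic energy at B3LYP-D3(BJ)/def2-SVP in the gas phase wherever nothing else is named, with each barrier counted from the reactant at its lowest located minimum. For our ring, on the geometries optimised at B3LYP-D3(BJ)/def2-SVP, the saddle point's and those of the minima on both sides, the barrier in electronic energy above the reactant at its lowest located minimum in the gas phase comes to 10.2 kcal/mol at B3LYP-D3(BJ)/def2-SVP, 9.5 kcal/mol at B3LYP-D3(BJ)/6-31G(d), 11.3 kcal/mol at M06-2X/def2-TZVP, 14.1 kcal/mol at PBE0-D3(BJ)/def2-SVP, 12.7 kcal/mol at PBE0-D3(BJ)/def2-TZVP and 13.9 kcal/mol at ωB97X-D/def2-TZVP.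

Now the reaction energies, with the ring on one side and the diene and dinitrogen on the other. We begin the column with a reaction energy of -30.3 kcal/mol in electronic energy between the separate, relaxed molecules of the two sides at B3LYP-D3(BJ)/def2-SVP in the gas phase. Beneath it we write a reaction energy of -29.0 kcal/mol in electronic energy between the separate, relaxed molecules of the two sides at B3LYP-D3(BJ)/6-31G(d)//B3LYP-D3(BJ)/def2-SVP in the gas phase. The next entry is a reaction energy of -22.3 kcal/mol in electronic energy between the separate, relaxed molecules of the two sides at PBE0-D3(BJ)/def2-SVP//B3LYP-D3(BJ)/def2-SVP in the gas phase. Then comes a reaction energy of -26.7 kcal/mol in electronic energy between the separate, relaxed molecules of the two sides at PBE0-D3(BJ)/def2-TZVP//B3LYP-D3(BJ)/def2-SVP in the gas phase. The calculation also yields a reaction energy of -38.1 kcal/mol in electronic energy between the separate, relaxed molecules of the two sides at M06-2X/def2-TZVP//B3LYP-D3(BJ)/def2-SVP in the gas phase. Closing the column, we have a reaction energy of -34.1 kcal/mol in electronic energy between the separate, relaxed molecules of the two sides at ωB97X-D/def2-TZVP//B3LYP-D3(BJ)/def2-SVP in the gas phase.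

Back to the barrier, and we set each level against the geometry's own, in the same order. Starting at the top of our list, in electronic energy in the gas phase, the change from B3LYP-D3(BJ)/def2-SVP to B3LYP-D3(BJ)/6-31G(d)//B3LYP-D3(BJ)/def2-SVP moves the barrier, counted from the reactant at its lowest located minimum, by 0.7 kcal/mol, which counts as about the same. Moving down the board, in electronic energy in the gas phase, the change from B3LYP-D3(BJ)/def2-SVP to PBE0-D3(BJ)/def2-SVP//B3LYP-D3(BJ)/def2-SVP raises the barrier, counted from the reactant at its lowest located minimum, by 4.0 kcal/mol. On the next line, in electronic energy in the gas phase, the change from B3LYP-D3(BJ)/def2-SVP to PBE0-D3(BJ)/def2-TZVP//B3LYP-D3(BJ)/def2-SVP raises the barrier, counted from the reactant at its lowest located minimum, by 2.6 kcal/mol. Then, in electronic energy in the gas phase, the change from B3LYP-D3(BJ)/def2-SVP to M06-2X/def2-TZVP//B3LYP-D3(BJ)/def2-SVP raises the barrier, counted from the reactant at its lowest located minimum, by 1.1 kcal/mol. And at the foot of the list, in electronic energy in the gas phase, the change from B3LYP-D3(BJ)/def2-SVP to ωB97X-D/def2-TZVP//B3LYP-D3(BJ)/def2-SVP raises the barrier, counted from the reactant at its lowest located minimum, by 3.7 kcal/mol.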